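Start with the groups on the reacting atoms, read straight off the drawing: `COC(=O)[c:9]1[n:5][n:10][cH:4][n:6][n:7]1.CO[C:8]#[C:1]C>>COC(=O)[C@:9]12[N:5]=[N:10][C@H:4]([N:6]=[N:7]1)[C:1](C)=[C:8]2OC`. The step drawn here, read from left to right, is a Diels-Alder reaction of an azine with an alkyne. The ring on the left is a tetrazine, a six-membered ring of four nitrogens and two carbons. Its carbons, C9 and C4, are linked through N5 and N10 on one side and through N7 and N6 on the other. C9 carries the methyl ester group, with the carbonyl carbon bonded directly to the ring, and C4 carries a hydrogen. The partner is an alkyne with a methoxy group on C8, its oxygen bonded directly to that carbon, and a methyl group on C1. The two ring carbons differ and the two alkyne carbons differ, so the drawing picks out one pairing. Two bonds form: C9-C8 and C4-C1. C8-C1, a triple bond in the alkyne, is a double bond in the product. In the ring, C9-N5, C9-N7, N10-C4 and N6-C4 each drop to a single bond, while N5-N10 and N7-N6 each rise to a double bond. What is new in the product is a bicyclic skeleton: C9 and C4 are bridgeheads tied by three two-atom bridges, two of nitrogen and one of carbon. C9 now bears the ester carbon, N5, N7 and C8, and C4 bears hydrogen, N10, N6 and C1. Electronic energies in the gas phase, barriers from the separated molecules; both levels on geometries from B3LYP-D3(BJ)/def2-SVP. At B3LYP-D3(BJ)/def2-SVP this step's barrier is 6.1 kcal/mol, at B3LYP-D3(BJ)/def2-TZVP 9.6 kcal/mol: a move by +3.5 kcal/mol. The moves of 182 steps computed alike in its class have the median +3.0 kcal/mol; between +2.5 kcal/mol and +4.0 kcal/mol fall eight of ten moves: this step lies inside that span. Take what B3LYP-D3(BJ)/def2-SVP gives for the barrier of a next step computed alike, add the class's median, and the result estimates the B3LYP-D3(BJ)/def2-TZVP barrier within an allowance of 1.0 kcal/mol: it held in eight of ten or more of these steps. Taken as it is, this step's barrier at B3LYP-D3(BJ)/def2-SVP misses the one at B3LYP-D3(BJ)/def2-TZVP by 3.5 kcal/mol; the sum with the median, 9.1 kcal/mol, is 0.5 kcal/mol off, within the allowance. This step belongs to the 182 steps counted.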